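The reaction is `C/C=C(/N)O[C-:5]=[NH2+:7].[CH4:8]>>C/C=C(/N)O[CH:5]([NH2:7])[CH3:8]`. As drawn, one molecule is an enamine-bearing vinyl ether whose oxygen is bonded to a carbon with a formal negative charge, itself doubly bonded to a positively charged amino nitrogen; the other is methane. The carbon inserts into a carbon-hydrogen bond of methane: C5-H8 forms, C5-C8 forms and C8-H8 breaks.

For the naming of the two molecules, partner A is `C/C=C(/N)O[C-:5]=[NH2+:7]`, which bears C5 and N7, and partner B is `[CH4:8]`, which bears H8 and C8. In the computed path, at the reactant end of the path the two partners lie side by side in one complex.

The IAO charges on the named atoms, at B3LYP-D3(BJ)/def2-SVP, in e, each at the reactant end of the path, at the transition state and at the product end: N7 -0.40, -0.46, -0.55; C5 -0.01, 0.10, 0.19; H8 0.14, 0.20, 0.14; C8 -0.54, -0.59, -0.41.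

C5 is the carbon drawn with the formal negative charge, flanked by the ether oxygen and by N7 of the amino group; on the way to the transition state C5 has become more positive by 0.11 e: the largest such shift among the named atoms.

Again reactant end, transition state, product end of the path: the Wiberg orders (IAO basis, at B3LYP-D3(BJ)/def2-SVP) of the bonds that change: C5-H8 0.01, 0.72, 0.93; C5-C8 0.00, 0.54, 1.00; C8-H8 0.97, 0.21, 0.00; C5-N7 1.53, 1.28, 1.04.

C8-H8 is one of the four carbon-hydrogen bonds of methane, and C5-C8 joins the methyl carbon to the carbon between oxygen and nitrogen; at the transition state C8-H8, which breaks, has gone through 78% of its change in bond order, the most among the bonds that form or break, and C5-C8, which forms, through 53%, the least. The transition state has a single imaginary frequency of 1196i cm-1; of the stretching of the three forming and breaking bonds in that mode C8-H8 makes up the largest share, 87%. With methane opening C8-H8 and the ether keeping all of its drawn atoms attached, the calculation finds that to reach its shape at the transition state partner B needs 44.5 kcal/mol of electronic energy and partner A 9.2 kcal/mol at B3LYP-D3(BJ)/def2-SVP in the gas phase: the larger part of the distortion is partner B's. Set beside these costs, the contact of C5 with the methane fragment returns an electronic interaction energy of -16.2 kcal/mol between the two distorted partners at the transition state at B3LYP-D3(BJ)/def2-SVP in the gas phase. Reactant end of the path, transition state, product end: in that order, the sum of the Wiberg orders of the changing bonds that end at one atom: C5 (C5-H8, C5-C8 and C5-N7): 1.54, 2.54, 2.97, the transition state's neither the lowest nor the highest of the three by as much as 0.10.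

For the insertion of C5 into methane the computed result is a barrier of 47.4 kcal/mol in electronic energy above the separated molecules at ωB97M-V/def2-TZVP//B3LYP-D3(BJ)/def2-SVP in the gas phase.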